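`C[C@@H:5]1[CH:1]=[C:8](c2cccc([N+](=O)[O-])c2)[CH2:6][S:9]1(=O)=O`

Right, structures. I take the reacting atoms one at a time. C5 carries a methyl group and a hydrogen, and it is bonded to S9 and to C1. It is also the one stereocentre as drawn. C6 is a methylene carbon between S9 and C8. S9 carries two oxygens, each drawn double, and it stands in the ring between C5 and C6. C8 carries a nitrophenyl ring, with the nitro group meta to the point of attachment. C1 carries a hydrogen and is drawn double to C8.

The step as drawn is `C[C@@H:5]1[CH:1]=[C:8](c2cccc([N+](=O)[O-])c2)[CH2:6][S:9]1(=O)=O>>C/[CH:5]=[CH:1]\[C:8](c1cccc([N+](=O)[O-])c1)=[CH2:6].O=[S:9]=O`.

The reactant is a five-membered ring. Now I read off the changes. Two bonds break: C5-S9 and C6-S9. S9 loses both its carbons, so the ring is gone, and S9 keeps its two oxygens. C1-C8 drops to a single bond. C5-C1 rises to a double bond. C8-C6 rises to a double bond. The carbon chain of the diene runs C5, C1, C8, C6. The methyl group stays on C5 and the nitrophenyl ring stays on C8.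

As drawn, from left to right, this step is a cheletropic loss of sulfur dioxide from a 3-sulfolene to a diene.

That settles the drawing. What I want now from the calculation is the place of the top of the path and its height. I need the conventions for that. Barriers are counted from the minimum at the reactant end of the path; unless something else is named they are given in electronic energy, in the gas phase, at B3LYP-D3(BJ)/def2-SVP. The bond orders are of Wiberg's kind, in the IAO basis.

I start with the two bonds to S9, and I watch C5-S9 and C6-S9 all the way. In the calculation, at 1% of the stretch of the path in which the bonds change the electronic energy at B3LYP-D3(BJ)/def2-SVP in the gas phase is 7.5 kcal/mol above the minimum at the reactant end of the path, with C5-S9 at 1.92 Å (bond order 0.68), C6-S9 at 1.84 Å (0.73).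

S9 is still my centre, with C5 on one side and C6 on the other. I move on to the middle of the stretch and read the same two bonds there. In the calculation, at 50% of that stretch the energy is 22.8 kcal/mol, with C5-S9 at 2.46 Å (bond order 0.29), C6-S9 at 2.13 Å (0.47).

At 50% of that stretch the path is not yet at its end: the energy there lies 21.3 kcal/mol above the minimum at the product end of the path. The calculation gives a reaction energy in electronic energy between the minima at the two ends of the path at B3LYP-D3(BJ)/def2-SVP in the gas phase that comes to 1.5 kcal/mol.

Where does the transition state lie? The transition state lies at 55% of the stretch of the path in which the bonds change. Judged by how far the bond changes have come, the transition state is central. The path has a single stage.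

How high is the climb? It comes out as a barrier of 23.1 kcal/mol in electronic energy above the minimum at the reactant end of the path at B3LYP-D3(BJ)/def2-SVP in the gas phase. Right beside it I set a barrier of 37.3 kcal/mol in electronic energy above the minimum at the reactant end of the path at ωB97M-V/def2-TZVP//B3LYP-D3(BJ)/def2-SVP in the gas phase. B3LYP-D3(BJ)/def2-SVP puts this step's reaction energy too low: on the same geometries ωB97M-V/def2-TZVP gives +13.9 kcal/mol.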